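Notes to self, one step to come back to. The diene `CO[C:1]1=[CH:3][CH:6]=[CH:5]CC1` has its methoxy group on C1, at one end of the run C1, C3, C6, C5; the other end, C5, carries a hydrogen, and two methylene groups link C5 back to C1 to close a six-membered ring. The alkyne `CN(C)C(=O)[C:2]#[CH:7]` has the dimethylamide group on C2, and its other carbon, C7, carries a hydrogen.

The whole step as drawn: `CO[C:1]1=[CH:3][CH:6]=[CH:5]CC1.CN(C)C(=O)[C:2]#[CH:7]>>CO[C@@:1]12CC[C@@H:5]([CH:6]=[CH:3]1)[CH:7]=[C:2]2C(=O)N(C)C`.

So the methoxy carbon meets the amide carbon, and the two hydrogen-bearing ends meet each other: C1-C2 forms and C5-C7 forms. In the drawn product C3-C6 rises to a double bond, while C1-C3 and C6-C5 each drop to a single bond. C2-C7 is drawn triple on the left and double on the right.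

The step drawn here, read from left to right, is a Diels-Alder reaction with an alkyne as the dienophile.

Turning an acyl group about its bond to the alkyne carbon can give more than one saddle point, and only one of them is given here, so its barrier is not shown to be the lowest; a check of eight reactions of amide, aldehyde, trifluoromethyl ketone and diester alkynes (b3lyp-d3bj with def2-svp, up to five starts each) found two to four, the two lowest about the same in height on six, close on two.

The saddle point and the minima on both sides were optimised at B3LYP-D3(BJ)/def2-SVP, and the two other levels are single points on those structures. What stays open for me: how high is the barrier at each level, how far apart are the numbers, and what does each level give for the reaction energy?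

What follows is electronic energy at B3LYP-D3(BJ)/def2-SVP in the gas phase, with each barrier counted from the separated molecules, wherever nothing else is named. The geometry's own level gives the step a barrier of 8.3 kcal/mol above the separated molecules, in electronic energy at B3LYP-D3(BJ)/def2-SVP in the gas phase. The next single point brings a barrier of 16.1 kcal/mol above the separated molecules, in electronic energy at M06-2X/6-311+G(d,p)//B3LYP-D3(BJ)/def2-SVP in the gas phase. With the remaining basis set the calculation arrives at a barrier of 17.6 kcal/mol above the separated molecules, in electronic energy at M06-2X/def2-TZVP//B3LYP-D3(BJ)/def2-SVP in the gas phase.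

Now the two ends of the step, the product against the two reactants. The geometry's own level has a reaction energy that comes to -46.6 kcal/mol between the separate, relaxed molecules of the two sides, in electronic energy at B3LYP-D3(BJ)/def2-SVP in the gas phase. The first single point carries a reaction energy that comes to -45.8 kcal/mol between the separate, relaxed molecules of the two sides, in electronic energy at M06-2X/6-311+G(d,p)//B3LYP-D3(BJ)/def2-SVP in the gas phase. The second one carries a reaction energy that comes to -43.1 kcal/mol between the separate, relaxed molecules of the two sides, in electronic energy at M06-2X/def2-TZVP//B3LYP-D3(BJ)/def2-SVP in the gas phase.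

Back to the barrier, and to each single point set against the level of the geometry, taken in the same order. In electronic energy in the gas phase, the change from B3LYP-D3(BJ)/def2-SVP to M06-2X/6-311+G(d,p)//B3LYP-D3(BJ)/def2-SVP raises the barrier, counted from the separated molecules, by 7.8 kcal/mol. Next in line, in electronic energy in the gas phase, the change from B3LYP-D3(BJ)/def2-SVP to M06-2X/def2-TZVP//B3LYP-D3(BJ)/def2-SVP raises the barrier, counted from the separated molecules, by 9.3 kcal/mol.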